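`C[C:10]([CH3:1])=[C:3](C)[N-:9][N+:7]#[C:6]c1ccc(F)cc1`

Look at the two carbons that pass a hydrogen between them in this reaction, and at what sits on each. C1 is a methyl carbon and holds H1; that methyl stands on C10, one end of a carbon-carbon double bond. C6 is the nitrile carbon, and it bears a para-fluorophenyl ring. Here is the reaction as drawn: `C[C:10]([CH3:1])=[C:3](C)[N-:9][N+:7]#[C:6]c1ccc(F)cc1>>C[C:10](=[CH2:1])/[C:3](C)=[N:9]\[N:7]=[CH:6]\c1ccc(F)cc1`.

The step drawn here, read from left to right, is a [1,6] shift of hydrogen from a methyl group, cis to the dipole on the far carbon of the vinyl group, to the nitrile carbon of an N-vinyl nitrile imine, giving an azine. This shift is one of two rival steps of this nitrile imine, and this calculation does not show it to beat the other, ring closure to a 4H-pyrazole.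

What stands on the left? One neutral molecule, `C[C:10]([CH3:1])=[C:3](C)[N-:9][N+:7]#[C:6]c1ccc(F)cc1`, drawn with two formal charges: plus on N7 and minus on N9. And on the right? One neutral molecule again, `[CH2:1]=[C:10](C)/[C:3](C)=[N:9]\[N:7]=[CH:6]\c1ccc(F)cc1`, drawn with no formal charge at all. Count along the chain C1, C10, C3, N9, N7, C6: six atoms, with H1 on one end on the left and on the other end on the right. Which bond is new? H1-C6 forms. Which bond is gone? H1-C1 breaks. C1 holds three hydrogens on the left and two on the right, and it is a terminal methylene in the azine. C6 holds no hydrogen on the left and one on the right. What happens to the bonds between those two ends? C1-C10 rises to a double bond. C10-C3 drops to a single bond. C3-N9 rises to a double bond. N7-C6 drops from a triple bond to a double bond.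

A single level serves throughout, B3LYP-D3(BJ)/def2-SVP in the gas phase, for geometries and harmonic frequencies too; the two reaction energies told here are taken between the reactant and the product, each at its lowest located minimum, as the product side's energy less the reactant side's; the class is one in which one molecule becomes another; 298.15 K, every species an ideal gas at 1 atm; the entropy term means minus the temperature times the entropy of the product side less that of the reactant side, so lost entropy shows as a plus. In electronic energy the reaction energy is -22.1 kcal/mol, in free energy -19.3 kcal/mol: this step's correction comes to +2.8 kcal/mol. This correction is made of +0.3 kcal/mol in zero-point energy and thermal enthalpy and +2.5 kcal/mol in the entropy term. Class aside, over 17,607 computed steps in which one molecule becomes another, none larger than 26 non-hydrogen atoms, the corrections centre on a median of +0.1 kcal/mol, with four in five between -1.6 kcal/mol and +3.1 kcal/mol; where no class is known, the rule by the count of molecules adds nothing to the electronic reaction energy; keep a margin of 3.0 kcal/mol. +1.4 kcal/mol is the median correction of 99 counted steps of this one class; four in five of them lie from +0.6 kcal/mol to +2.5 kcal/mol; the step told here stands over that range. To estimate the reaction energy in free energy of a further step of this class, add 1.4 kcal/mol to its electronic reaction energy and allow a margin of 1.1 kcal/mol, which is that range's greatest distance from the median and holds at least four in five of the counted corrections; both margins are on the correction between the two kinds of energy, neither on the level's own error; this class's margin exceeds half of its median correction (1.1 kcal/mol against 1.4 kcal/mol): four in five counted steps are corrected the same way, by anything from +0.6 kcal/mol to +2.5 kcal/mol, so the class's rule gives the sign rather than the amount. On this step the rule by the count of molecules adds nothing: -22.1 kcal/mol against -19.3 kcal/mol computed, 2.8 kcal/mol apart, inside the count's margin of 3.0 kcal/mol. Worked with the class's median, -22.1 kcal/mol plus 1.4 kcal/mol comes to -20.7 kcal/mol, which lies 1.4 kcal/mol from the computed -19.3 kcal/mol, outside the class's margin of 1.1 kcal/mol; the nearer estimate is the class's. B3LYP-D3(BJ)/def2-SVP puts this step's electronic reaction energy too high: on the same geometries ωB97M-V/def2-TZVP gives -30.4 kcal/mol.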